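`C/[N:6]=[N+:9](\C)[N-:5]C(=O)C(F)(F)F.CO[C:3]#[C:7]C`

Reacting atoms and their groups, read off the drawing: N6 and N9 each carry a methyl group, N5 a trifluoroacetyl group, C3 a methoxy group and C7 a methyl group, in `C/[N:6]=[N+:9](\C)[N-:5]C(=O)C(F)(F)F.CO[C:3]#[C:7]C>>CO[C:3]1=[C:7](C)[N:6](C)[N:9](C)[N:5]1C(=O)C(F)(F)F`. The step drawn here, read from left to right, is a 1,3-dipolar cycloaddition of an azimine to an alkyne.

The azimine `C/[N:6]=[N+:9](\C)[N-:5]C(=O)C(F)(F)F` is an open chain of three nitrogens, N6, N9 and N5, with a double bond drawn between N6 and N9 and a single bond between N9 and N5. Its formal charges are plus on N9, the middle atom of the chain, and minus on N5. The carbonyl carbon bonded to N5 also bears a trifluoromethyl group. The alkyne `C[C:7]#[C:3]OC` is an internal one: its triple bond joins C3 and C7, and neither carbon bears hydrogen. Two bonds form, N6-C7 and N5-C3, each from an end nitrogen of the chain to a carbon of the alkyne. N6-N9 drops to a single bond, and C7-C3 is a double bond in the product. That product, `CO[C:3]1=[C:7](C)[N:6](C)[N:9](C)[N:5]1C(=O)C(F)(F)F`, is a five-membered ring with three nitrogens in a row, N9 between N6 and N5, and it has no formal charges.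

A barrier is counted from the separated molecules; the geometries are those optimised in the gas phase, and a solvent model enters by single-point energies on them; one level serves throughout, B3LYP-D3(BJ)/def2-SVP, and the energies are electronic. This step's barrier stands at 4.9 kcal/mol in the gas phase and at 11.8 kcal/mol in a conductor-like polarizable continuum model of acetonitrile: a change of +6.9 kcal/mol. Across the 406 steps counted in this class, eight of ten shifts lie from +1.4 kcal/mol to +5.9 kcal/mol, around a median of +3.6 kcal/mol; this step belongs to those counted and lies above that span. For a further step that belongs to this class, add 3.6 kcal/mol to the value in the gas phase, and the result estimates that step's barrier in the conductor-like model of acetonitrile; the margin on that is 2.3 kcal/mol, the span's greatest distance from the median; that margin is on the change of medium alone; at 2.3 kcal/mol the margin is over half of the median's 3.6 kcal/mol: the rule says which way the barrier shifts rather than how far. With this step's own numbers the rule reads 4.9 kcal/mol plus 3.6 kcal/mol, or 8.5 kcal/mol; the barrier computed in the conductor-like model of acetonitrile is 11.8 kcal/mol; the gap, 3.3 kcal/mol, lies outside the margin; had nothing been added, 6.9 kcal/mol would lie between the two. With the geometries unchanged, a better level, ωB97M-V/def2-TZVP, gives this step a gas-phase barrier of 12.6 kcal/mol.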